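`C[Si](C)(C)O[C:3]1=[CH:9][CH:7]=[CH:1]C[CH2:8]1`

Bonds to track: H8-C8 breaks and H8-C1 forms. H8 leaves the ring methylene C8 next to the silyloxy-bearing C3 and ends up on C1, the outer end of the diene. In the reactant `C[Si](C)(C)O[C:3]1=[CH:9][CH:7]=[CH:1]C[CH2:8]1` the path between the two carbons runs C8, C3, C9, C7, C1. As H8 crosses over, the double bonds move along that path. C8-C3 rises to a double bond, C3-C9 drops to a single bond, C9-C7 rises to a double bond, C7-C1 drops to a single bond. The product is `C[Si](C)(C)O[C:3]1=[CH:8]C[CH2:1][CH:7]=[CH:9]1`: still a six-membered ring, still a conjugated diene with the trimethylsilyloxy group on C3, but the diene now runs C8, C3, C9, C7, and C1 has become a saturated carbon carrying the former H8.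

Note to self on how the structures were obtained: the saddle point and the minima on both sides were optimised at B3LYP-D3(BJ)/def2-SVP in the gas phase. Every other level is a single point on those structures.

Questions to keep open while reading on. How high is the barrier for moving H8 across the ring? What does changing the level do to that number for this saddle point? And where does the product lie relative to the reactant?

Convention before any energy: barriers are counted from the reactant at its lowest located minimum; unless something else is named they are given in electronic energy, in the gas phase, at B3LYP-D3(BJ)/def2-SVP.

Shifts come ahead of the absolute values, same functional with the other basis set to start with. In the calculation, set against B3LYP-D3(BJ)/def2-SVP, B3LYP-D3(BJ)/def2-TZVP//B3LYP-D3(BJ)/def2-SVP moves the barrier, counted from the reactant at its lowest located minimum, by 0.6 kcal/mol, which counts as about the same, both in electronic energy in the gas phase. Then the other functional with that same basis set: set against B3LYP-D3(BJ)/def2-SVP, PBE0-D3(BJ)/def2-TZVP//B3LYP-D3(BJ)/def2-SVP lowers the barrier, counted from the reactant at its lowest located minimum, by 1.7 kcal/mol, both in electronic energy in the gas phase.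

Now the barriers themselves. For the H8 transfer, keeping the structures of the saddle point and of the minima on both sides as B3LYP-D3(BJ)/def2-SVP gave them, the barrier in electronic energy above the reactant at its lowest located minimum in the gas phase is 45.0 kcal/mol at B3LYP-D3(BJ)/def2-SVP, 46.0 kcal/mol at B3LYP/def2-SVP, 45.6 kcal/mol at B3LYP-D3(BJ)/def2-TZVP and 43.3 kcal/mol at PBE0-D3(BJ)/def2-TZVP.

Reaction energies get their own paragraph, taken in the same order of levels. At the geometry's own level the computation yields a reaction energy in electronic energy between the separate, relaxed molecules of the two sides at B3LYP-D3(BJ)/def2-SVP in the gas phase that comes to 2.8 kcal/mol. Leaving the dispersion term off, there is a reaction energy in electronic energy between the separate, relaxed molecules of the two sides at B3LYP/def2-SVP//B3LYP-D3(BJ)/def2-SVP in the gas phase that comes to 3.4 kcal/mol. With the other basis set the single points give a reaction energy in electronic energy between the separate, relaxed molecules of the two sides at B3LYP-D3(BJ)/def2-TZVP//B3LYP-D3(BJ)/def2-SVP in the gas phase that comes to 2.1 kcal/mol. The remaining level has a reaction energy in electronic energy between the separate, relaxed molecules of the two sides at PBE0-D3(BJ)/def2-TZVP//B3LYP-D3(BJ)/def2-SVP in the gas phase that comes to 2.3 kcal/mol.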